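Start with what is on the drawing. In `C[C:3]#[N+:1][CH2-:4]` the carbon C3 carries a methyl group and is bound to N1, while the other end of the molecule, C4, is a bare methylene attached to the same nitrogen. In `C/[CH:2]=[CH:7]\CC#N` the double bond runs between C2 and C7. C2 carries a plain methyl group, and C7 carries a methylene arm that ends in a cyano group. The two substituents are drawn cis.

Put the two molecules together and a five-membered ring closes, with a carbon-nitrogen double bond in it. The alkene can be offered to the other partner in two ways. On path 1, drawn as `C[C:3]#[N+:1][CH2-:4].C/[CH:2]=[CH:7]\CC#N>>C[C:3]1=[N:1][CH2:4][C@@H:7](CC#N)[C@H:2]1C`, the bonds C3-C2 and C4-C7 form and the product is `C[C:3]1=[N:1][CH2:4][C@@H:7](CC#N)[C@H:2]1C`. Here the arm stands on the ring carbon joined to C4, and the methyl group stands on the ring carbon joined to C3. On path 2, drawn as `C[C:3]#[N+:1][CH2-:4].C/[CH:2]=[CH:7]\CC#N>>C[C:3]1=[N:1][CH2:4][C@@H:2](C)[C@H:7]1CC#N`, the bonds C3-C7 and C4-C2 form and the product is `C[C:3]1=[N:1][CH2:4][C@@H:2](C)[C@H:7]1CC#N`. This regioisomer has the two groups the other way round. On both paths C2-C7 drops to a single bond.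

From the structures one would expect the two ends of the first molecule to behave differently. The forecaster reasoned that C4 was the nucleophilic end and that C3 was the electrophilic end, which is probably mistaken, as the nucleophilic end of a simple nitrile ylide is usually its nitrile carbon, here C3. The forecaster thought that the cyano group would pull on C7 through the saturated carbon of the arm. It reasoned that this pull would leave C7 slightly more electron-poor than C2 and the better partner for C4, but that polarity is probably mistaken too, as such a pull tends to leave the far carbon, C2, the more electron-poor. The forecaster judged that C3 would pair with the methyl-bearing C2 at little cost. The forecaster argued that path 2 would be slightly worse on both counts. The forecaster expected that path 1 would have the lower barrier.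

The level is ωB97M-V/def2-TZVP//B3LYP-D3(BJ)/def2-SVP in the gas phase, the energies are given in electronic energy and a barrier is counted from the separated molecules, unless something else is named. The blind forecast that path 1 would have the lower barrier does not hold: the barrier in electronic energy above the separated molecules at ωB97M-V/def2-TZVP//B3LYP-D3(BJ)/def2-SVP in the gas phase on path 1, 5.2 kcal/mol, and that on path 2, 5.0 kcal/mol, are about the same. Put as a gap, the barrier in electronic energy above the separated molecules at ωB97M-V/def2-TZVP//B3LYP-D3(BJ)/def2-SVP in the gas phase of path 2 and that of path 1 lie 0.2 kcal/mol apart, which counts as about the same. Path 2 and path 1 lie too close to name a winner.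

Next come the transition states themselves. Charges are IAO charges and bond orders are Wiberg bond orders in the IAO basis, at B3LYP-D3(BJ)/def2-SVP. How far has each path come at its saddle point? The transition state is early in both paths. The two new bonds are the ones to look at in each structure. At the transition state of path 1, C3-C2 and C4-C7 are about equally far along, and C4-C2 and C3-C7 are about equally far along at the transition state of path 2. The two paths are about the same in the mean share of their change in bond order that the two forming bonds have made, the charge on C3, the charge on C4 and the synchronicity, all at the transition state.

The place to look for a difference is the pair of alkene carbons, C2 and C7. Path 1 shows C2 with a charge of -0.13 e at the transition state of path 1 and C7 with a charge of -0.20 e. Path 2 shows C2 with a charge of -0.15 e at the transition state of path 2 and C7 with a charge of -0.17 e.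

Now the two rings once closed. For these products, the reaction energy in electronic energy between the separate, relaxed molecules of the two sides at ωB97M-V/def2-TZVP//B3LYP-D3(BJ)/def2-SVP in the gas phase on path 2, -77.8 kcal/mol, is higher than that on path 1, -78.9 kcal/mol. As a final look at the two barriers, the barrier in electronic energy above the separated molecules at B3LYP-D3(BJ)/def2-SVP in the gas phase on path 1, 2.0 kcal/mol, and that on path 2, 1.8 kcal/mol, are about the same.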